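Which bonds change in `CO[B:2](OC)[CH2:9]/[CH:3]=[CH:4]/c1ccc(Cl)cc1>>CO[B:2](OC)[C@@H:4](c1ccc(Cl)cc1)[CH:3]=[CH2:9]`, and how high is the barrier of this step?

Start with the bonds to boron: B2-C4 has to be made and B2-C9 has to be broken.

The step drawn here, read from left to right, is a 1,3-borotropic shift of an allylboron compound.

Now take the left-hand structure piece by piece. B2 is a three-coordinate boron atom. It carries two methoxy groups, each attached through its oxygen, and its third bond goes to C9, a methylene carbon. C9 is joined by a single bond to C3, and C3 carries a double bond to C4, drawn trans, with C9 at one end of that double bond and the aryl ring at the other. C3 and C4 each bear one hydrogen. The aryl ring on C4 is a benzene ring with a chlorine atom para to C4.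

Boron starts on one end of the three-carbon chain C9, C3, C4 and ends on the other. Two other bonds change along that chain: C9-C3 rises to a double bond and C3-C4 drops to a single bond. The two methoxy groups stay on B2, the aryl ring stays on C4, and the bonds of that ring are the same on both sides of the arrow.

In the product on the right, C4 bears B2, the aryl ring, C3 and one hydrogen. These are four different substituents, and the structure is drawn with one configuration at this stereocentre. C9 is now a terminal methylene carbon on the double bond to C3, and C3 keeps its one hydrogen.

Barriers from the reactant at its lowest located minimum, in electronic energy, in the gas phase, on geometries optimised at B3LYP-D3(BJ)/def2-SVP. From M06-2X/def2-TZVP to ωB97M-V/def2-TZVP this step's barrier goes from 40.0 kcal/mol to 41.5 kcal/mol: by +1.5 kcal/mol. In its class, 49 steps computed alike, the same change comes to +1.6 kcal/mol in the median and to between +1.3 kcal/mol and +1.7 kcal/mol in eight of ten: this step lies inside that span. What to allow for on a next step of this class computed alike: 0.3 kcal/mol around the barrier at M06-2X/def2-TZVP with the class's median added, as in eight of ten or more of these steps. On this step itself 40.0 kcal/mol with the median added gives 41.6 kcal/mol, 0.1 kcal/mol from the 41.5 kcal/mol at ωB97M-V/def2-TZVP: within that allowance; without the median added the miss is 1.5 kcal/mol; this step is itself among the 49 steps counted.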